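Which groups sit on or next to the reacting atoms? The step as drawn is `C/[N:5]=[N+:8](\C)[N-:2]C(=O)CC#N.N#CC[C:7]#[CH:6]>>C[N:5]1[N:8](C)[N:2](C(=O)CC#N)[C:7](CC#N)=[CH:6]1`. In the azimine `C/[N:5]=[N+:8](\C)[N-:2]C(=O)CC#N`, three nitrogens make a chain. N5 at one end carries a methyl group. N8 in the middle carries a second methyl group and a formal positive charge. N2 at the other end carries a formal negative charge and an acyl group. That acyl group is a carbonyl joined to a methylene, and the methylene bears a cyano group.

What does the other molecule bring to the reacting atoms? The alkyne `[CH:6]#[C:7]CC#N` has its triple bond between C6 and C7. C6 stands at the end of the chain and carries one hydrogen. C7 carries a methylene, and that methylene bears a cyano group. So each molecule has a cyano group on a methylene. In the alkyne the methylene stands directly on a reacting atom; in the azimine the carbonyl carbon stands between the methylene and N2.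

As drawn, from left to right, this step is a 1,3-dipolar cycloaddition of an azimine to an alkyne.

Which atoms meet? N5 pairs with C6, and N2 pairs with C7, so each end of the nitrogen chain takes one carbon of the alkyne. N5-C6 forms and N2-C7 forms, and these are the two new bonds of the step. The nitrogen with the methyl group meets the carbon with the hydrogen. The nitrogen with the acyl group meets the carbon with the methylene.

What becomes of the multiple bonds? N5-N8 drops to a single bond. C6-C7, a triple bond in the alkyne, stands as a double bond in the product `C[N:5]1[CH:6]=[C:7](CC#N)[N:2](C(=O)CC#N)[N:8]1C`. The formal charges on N8 and N2 are absent from the product as drawn. Every atom of the two molecules stays in the product, and nothing leaves.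

What does the product look like? N5, N8, N2, C7 and C6 make a ring of five atoms, in that order around the ring. Every group named so far stays on its atom: methyl groups on N5 and N8, the acyl group on N2, the methylene with its cyano group on C7, the hydrogen on C6.

At the saddle point the reacting atoms form a ring of five atoms. How far have N5-C6 and N2-C7 come at that point, and where does this step stand among the steps of its class?

Energies are electronic, at B3LYP-D3(BJ)/def2-SVP in the gas phase, counted from the complex of the two partners; how far a bond has come means the share made of its change in Wiberg bond order between the path's two ends. 15.0 kcal/mol up to the saddle point, -48.1 kcal/mol from end to end of the path. The saddle point has N5-C6 at 2.06 Å (bond order 0.39) and N2-C7 at 2.19 Å (bond order 0.29). The 158 steps of its class, computed alike, have a median of 30% for how far the two forming bonds have come at the saddle point, and eight of ten lie between 28% and 32%; here it is 32% on the mean: this step lies at the upper edge of that span, within a point of its end. Of these steps the half with a reaction energy of -51.5 kcal/mol or under has its saddle points at a median of 29%, the other half at 30%: within a point of each other: in this class the two halves do not part; this step is of the less downhill half. Its class beside two others computed alike, in the order of their median reaction energies; each gives that median and the median of how far the bonds have come at the saddle points: this step's own class, 158 steps: -51.5 kcal/mol, 30%; 37 steps of the kind a transfer of two hydrogens from formic acid to an imine, drawn as one step: -17.3 kcal/mol, 50%; 34 steps of the kind a Nazarov cyclisation: -2.8 kcal/mol, 45%. Eight of ten or more of the steps of this step's class keep within 2 points of its median; allow for as much on a next step of the class.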